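Look first at the groups around the reacting atoms in `Nc1ncc(-c2ccc(C[C:9](=[CH2:5])c3nc4c(ccc(c4)C#N)n3Cc3c(cccc3)Cl)cc2)cn1.C[CH:3]C>>C[CH:3]([CH2:5][C:9](Cc1ccc(cc1)-c1cnc(nc1)N)c1nc2c(n1Cc1ccccc1Cl)ccc(c2)C#N)C`. C5 is a bare methylene, double-bonded to C9. C9 carries a benzimidazole ring and a methylene arm leading to a benzene ring. The benzimidazole ring has a cyano group on its benzene part. C3 is the radical carbon of the isopropyl radical, and it carries two methyl groups. C5-C3 forms and C5-C9 turns into a single bond, and the product carries its radical on C9. As drawn, the step is an addition of a carbon radical to the unsubstituted end of a vinyl arene.

The forecaster reasoned that the isopropyl radical would be nucleophilic. It reasoned that the ring nitrogen and the cyano group would withdraw electron density from the alkene. The forecaster expected this polar match and delocalisation of the developing radical into the ring to lower the barrier. It thought that contacts between the partners would be partly lost on reaching the required geometry, and that this would raise the barrier slightly. The forecaster judged that a strongly exothermic step would have an early transition state with a long forming bond. It expected the activated alkene to push that bond slightly longer.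

Now the structures from the calculation. The reactant has C5-C9 at 1.33 Å at the path's reactant end. The transition state has a C5-C3 separation of 2.30 Å at the saddle, beside a C5-C9 length of 1.36 Å at the saddle. The forecast of 2.32 Å for C5-C3 turned out 0.02 Å too long. The product has a C5-C3 separation of 1.55 Å in the path's last minimum, beside a C5-C9 separation of 1.50 Å at the product end of the path.

Next comes the energy of the step. The neural network potential OrbMol v2 produced the energies and coordinates. Numbers mean gas-phase electronic energy, measured from the complex of both partners. The climb comes out as a barrier of 5.5 kcal/mol. The blind guess of 6.0 kcal/mol for the barrier was 0.5 kcal/mol too high. The step as a whole comes with a reaction energy of -25.8 kcal/mol between the path's two minima. The barrier starts from one conformer and arrangement of the partners, and a lower one may exist. The potential imitates ωB97M-V in def2-TZVPD.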